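What sits on the reacting atoms in `N#CC/[C:3]([CH2:1]C#N)=[O+:8]/[O-:5]>>N#CC/[C:3](=[CH:1]\C#N)[O:8][OH:5]`? Start at C3. It has three neighbours: O8, C1 and a methylene group that bears a cyano group. Now look at C1. It is a methylene carbon too, with H1, a second hydrogen and a cyano group, so C3 holds two arms, each of them a cyanomethyl group. Which of the two arms reacts? The labels tell you: the one with C1. The cyano group stands directly on C1, the carbon that holds H1. What about the oxygens? O8 is double-bonded to C3 and drawn with a formal positive charge. O5 stands at the end of the chain, drawn with a formal negative charge, and its one neighbour is O8.

The step drawn here, read from left to right, is a 1,4-shift of a hydrogen from the syn alkyl group of a carbonyl oxide to its end oxygen.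

Now take that shift bond by bond, and keep your eye on H1. H1-C1 breaks and H1-O5 forms, so in this step one bond forms and one breaks. The atoms in play are C1, C3, O8 and O5, four in a row, and H1 passes from one end of that row to the other. What happens to the bonds between them? C1-C3 rises to a double bond, and C3-O8 drops to a single bond.

What do you have on the right-hand side, then? Read the product `N#CC/[C:3](=[CH:1]\C#N)[O:8][OH:5]` atom by atom. C1 now carries the cyano group, one hydrogen and its double bond to C3. C3 carries O8 and the cyanomethyl group that took no part in the change. The two oxygens form a chain on C3, and O5 at its end now holds H1, which makes a hydroperoxy group. Where have the formal charges gone? The product is drawn with none at all, on either oxygen. And the two cyano groups? Each stands on the same carbon on both sides of the arrow, C1 for one and the methylene carbon on C3 for the other.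

A bond's progress is the share made of its change in Wiberg bond order from end to end of the path; the energies, electronic, in the gas phase, at B3LYP-D3(BJ)/def2-SVP, count from the minimum at the reactant end of the path. This step's barrier is 11.1 kcal/mol and its reaction energy -27.2 kcal/mol. The saddle point has H1-O5 at 1.39 Å (bond order 0.35) and H1-C1 at 1.32 Å (bond order 0.51). At the saddle point the two forming and breaking bonds have come 40% of their way on the mean; its class, 54 steps computed alike, has a median of 44%, with eight of ten from 42% to 48%: this step lies under the lower end of that span. Halved at the median of their reaction energies, -17.3 kcal/mol, these steps show a median of 43% at the saddle points of the more downhill half and of 46% in the other half: 3 points apart, the more downhill half the less far along, but step by step the tie is weak (a correlation of +0.27 between reaction energy and progress; under +0.50): in this class the two halves do not part clearly; this step is of the more downhill half. Its class beside two others computed alike, in the order of their median reaction energies; each gives that median and the median of how far the bonds have come at the saddle points: a hydroboration of an alkyne by a free monomeric borane, boron and hydrogen adding to one side over four centres, 92 steps: -48.9 kcal/mol, 28%; this step's class, 54 steps: -17.3 kcal/mol, 44%; a loss of dihydrogen from a five-membered ring (a 1,4-elimination across the ring), 189 steps: +10.5 kcal/mol, 47%. On a next step of this step's class allow for 4 points to either side of the class's median: eight of ten or more of its steps lie within that.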